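`CO[B:2](OC)[C@H:3]1[CH:9]=[CH:8][C:4](Br)=[CH:6]1`

A: Start with the drawing. The ring has five members and two double bonds. Boron, B2, carries two methoxy groups and sits on C3, a ring carbon that also bears one hydrogen. C3 has two ring neighbours, C9 and C6. C9 is double-bonded to C8, and C6 is double-bonded to C4, which bears the bromine.

B: Write out the step.

A: Here it is: `CO[B:2](OC)[C@H:3]1[CH:9]=[CH:8][C:4](Br)=[CH:6]1>>CO[B:2](OC)[C@@H:9]1[CH:3]=[CH:6][C:4](Br)=[CH:8]1`. As drawn, from left to right, this step is a [1,5]-sigmatropic shift of a boryl group around a cyclopentadiene ring. The two sides of this step are mirror images of one molecule, which a drawing without stereo marks does not show: the step is degenerate.

B: Which bonds change in the drawing?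

A: B2-C9 forms and B2-C3 breaks. In the ring, C3-C6 rises to a double bond and C8-C4 rises to a double bond. C9-C8 drops to a single bond and C4-C6 drops to a single bond.

B: What would one expect from the structures alone?

A: The forecaster reasoned that the two ends would lie close in energy. It argued that this symmetry would place the transition state midway between them. Boron would bridge C3 and C9 about evenly there. The forecaster expected the two boron bonds to change together, in a single passage over one transition state.

B: And the height of that passage?

A: The forecaster thought that the empty orbital on boron would interact with the ring pi system during the slide. It reasoned that lone pairs on the methoxy oxygens would weaken this binding and raise the barrier. It still expected a moderate barrier from the favourable overlap in a small ring.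

B: Then follow the path. What conventions apply to its numbers?

A: Two of them. Unless the sentence names something else, read every energy as electronic energy at B3LYP-D3(BJ)/def2-SVP in the gas phase and every barrier as measured from the minimum at the reactant end of the path. The bond orders are of Wiberg's kind, in the IAO basis.

B: Where do B2-C9 and B2-C3 stand near the start of the stretch?

A: 1% into the stretch of the path in which the bonds change, the electronic energy at B3LYP-D3(BJ)/def2-SVP in the gas phase stands at 2.0 kcal/mol above the minimum at the reactant end of the path; B2-C9 is 2.31 Å long (bond order 0.09), B2-C3 is 1.62 Å long (0.83).

B: Where does the transition state lie?

A: The transition state is reached at 50% of the stretch of the path in which the bonds change. For B2-C9 and B2-C3 at that point, 50% into the stretch of the path in which the bonds change, the electronic energy at B3LYP-D3(BJ)/def2-SVP in the gas phase stands at 14.2 kcal/mol above the minimum at the reactant end of the path; B2-C9 is 1.82 Å long (bond order 0.48), B2-C3 is 1.82 Å long (0.48). The point at 50% of that stretch is not the path's end: its energy stands 14.2 kcal/mol above the minimum at the product end of the path. The step has a 0.0 kcal/mol reaction energy in electronic energy between the minima at the two ends of the path at B3LYP-D3(BJ)/def2-SVP in the gas phase.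

B: How high is the barrier?

A: The calculation gives a barrier that comes to 14.5 kcal/mol in electronic energy above the minimum at the reactant end of the path at ωB97M-V/def2-TZVP//B3LYP-D3(BJ)/def2-SVP in the gas phase. Beside it stands a barrier that comes to 14.2 kcal/mol in electronic energy above the minimum at the reactant end of the path at B3LYP-D3(BJ)/def2-SVP in the gas phase. The blind forecast of 14.0 kcal/mol for the barrier in electronic energy above the minimum at the reactant end of the path at B3LYP-D3(BJ)/def2-SVP in the gas phase lies 0.2 kcal/mol under the calculated value and counts as a hit.

B: Do the two boron bonds change together or one after the other?

A: B2-C9 reaches half of its change at 49% of the stretch of the path in which the bonds change. B2-C3 reaches half of its change at 51% of that stretch. The blind forecast that the two bonds would change together along the path is left without a verdict here.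

B: Now the place of the transition state.

A: The blind forecast that the transition state would be central holds: at the transition state the two forming and breaking bonds stand, on average, at 50% of their change in bond order; under 40% counts as early and over 60% as late, so it is central; the per cent of the stretch measures something else, the place on the way.

B: And the shape of the path?

A: The blind forecast that the path would run in one stage holds: along the path the bonds change in one stage.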